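Here is our case for today, bare structures and nothing more: `CC(C)(C)[C:9]#[N+:8][CH2-:7].C[C:1]#[CH:2]>>CC(C)(C)[C:9]1=[N:8][CH2:7][CH:2]=[C:1]1C`.

What comes to mind at first sight? The forecaster thought that the methylene end C7 would carry the filled frontier orbital, and that it would reach for the unsubstituted alkyne carbon C2.

Before we follow that thought, get the parts straight. As drawn, from left to right, this step is a 1,3-dipolar cycloaddition of a nitrile ylide to an alkyne. Partner A is `[CH2-:7][N+:8]#[C:9]C(C)(C)C`, which bears C7, N8 and C9, and partner B is `[CH:2]#[C:1]C`, which bears C1 and C2. You can read the rest off the drawing. C9 bears the tert-butyl group, C1 bears the methyl group, and C2 bears a hydrogen. Two bonds form, C9-C1 and C7-C2. The product is a five-membered ring.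

Now back to the forecaster. What about the second contact? The forecaster expected C9-C1 to be the harder pairing, with tert-butyl against methyl resisting close approach. It reasoned that the electronic driving force should favour the C7-C2 contact too, and it pictured two unequal lengths, with C7-C2 the tighter and C9-C1 the looser.

How high should the climb be? The forecaster judged partner A to be a very reactive dipole that would only have to bend at nitrogen. It expected partner B to be an ordinary partner, neither activated nor strongly polarized. The forecaster concluded that the barrier should be low but real. And where on the path should the transition state sit? The forecaster argued that forming two carbon-carbon bonds should release a great deal of energy, and it concluded that the transition state should be early.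

Now open the calculation, and start with the geometry. Take the methylene side first. The optimised structure has a C7-C2 distance of 2.42 Å at the transition state. The forecast of 2.25 Å for C7-C2 was 0.17 Å too short. Move to the substituted side, where the computed geometry shows a C9-C1 distance of 2.51 Å. The forecast of 2.55 Å for C9-C1 was 0.04 Å too long, which counts as a hit. For scale, the product carries a C9-C1 distance of 1.50 Å at the product end of the path and a C7-C2 distance of 1.50 Å.

How far have the bonds come? You need a definition for that: bond orders are Wiberg bond orders in the IAO basis and charges are IAO charges, at B3LYP-D3(BJ)/def2-SVP. The two new contacts carry a bond order of 0.20 for C9-C1 at the transition state and a bond order of 0.23 for C7-C2. On average the two forming bonds stand at 20% of their change in bond order. The blind forecast that the transition state would be early holds: the transition state is early. The path runs in one stage, and at the transition state, C7-C2 and C9-C1 are about equally far along. Inside the partners you find a bond order of 2.64 for C1-C2 at the transition state and a bond order of 1.46 for C7-N8.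

Which way does the charge go? Partner A has given up 0.10 e of charge at the transition state, and partner B has taken up 0.10 e of charge at the transition state. The frontier orbitals stand beside that: the gap from the HOMO of partner A to the LUMO of partner B at B3LYP-D3(BJ)/def2-SVP, 6.6 eV, is smaller than the gap from the HOMO of partner B to the LUMO of partner A at B3LYP-D3(BJ)/def2-SVP, 7.2 eV.

Now for the energies. The setting, unless another is named: electronic energy, ωB97M-V/def2-TZVP//B3LYP-D3(BJ)/def2-SVP, the gas phase, with a barrier measured from the complex of the two partners. What does it cost to bring the partners into shape? The electronic distortion energy of partner A at B3LYP-D3(BJ)/def2-SVP in the gas phase, 10.1 kcal/mol, is larger than that of partner B, 7.5 kcal/mol. Against that stands an electronic interaction energy of -10.8 kcal/mol between the two distorted partners at the transition state at B3LYP-D3(BJ)/def2-SVP in the gas phase. The 10.1 kcal/mol of electronic energy to distort partner A, the 7.5 kcal/mol of electronic energy to distort partner B and the electronic interaction energy of -10.8 kcal/mol between them add up to the barrier of 6.8 kcal/mol in electronic energy above the separated molecules at B3LYP-D3(BJ)/def2-SVP in the gas phase. Over the whole path, the calculation has a -88.6 kcal/mol reaction energy at ωB97M-V/def2-TZVP//B3LYP-D3(BJ)/def2-SVP in the gas phase, in electronic energy, between the minima at the two ends of the path.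

And the height of the saddle point? The computed answer is a 14.0 kcal/mol barrier at ωB97M-V/def2-TZVP//B3LYP-D3(BJ)/def2-SVP in the gas phase, in electronic energy, above the complex of the two partners. The blind forecast of 11.0 kcal/mol for the barrier in electronic energy above the complex of the two partners at ωB97M-V/def2-TZVP//B3LYP-D3(BJ)/def2-SVP in the gas phase was 3.0 kcal/mol too low.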